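`COC[CH2:7][OH:6].C[C:3](C)=[N:5]CC#N`

In the alcohol, C7 bears the hydroxyl oxygen O6, the hydrogen H7, a second hydrogen and a methoxymethyl group. In the imine, C3 bears two methyl groups, and N5 bears a cyanomethyl group. The reaction as drawn is `COC[CH2:7][OH:6].C[C:3](C)=[N:5]CC#N>>COC[CH:7]=[O:6].C[CH:3](C)[NH:5]CC#N`. The step drawn here, read from left to right, is an uncatalysed transfer of two hydrogens from an alcohol to an imine. H7 passes from C7 to C3, and H6 passes from O6 to N5. H7-C7 breaks, O6-H6 breaks, H7-C3 forms and H6-N5 forms. C7-O6 rises to a double bond and C3-N5 drops to a single bond.

The forecaster judged that passing H7 from a neutral carbon to a neutral imine carbon would be hard with no acid or metal to polarize the imine. The cyano group should lower the basicity of N5 and make C3 somewhat more electrophilic, and that should help the hydride step a little and hurt the proton step a little. The two methyl groups on C3 should leave that carbon less electrophilic. The methoxymethyl group should slightly disfavour positive character at C7 as H7 departs. The forecaster concluded that a demanding barrier would result. For the overall balance, the forecaster reasoned that oxidising a primary alcohol to an aldehyde would be costly; it argued that reducing a dialkyl ketimine to an amine would be only modestly favourable. It expected the net change to be uphill in electronic energy.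

How high is the barrier? The level is ωB97M-V/def2-TZVP//B3LYP-D3(BJ)/def2-SVP in the gas phase, the energies are given in electronic energy and a barrier is counted from the separated molecules, unless something else is named. For this saddle point the calculation gives a 30.7 kcal/mol barrier in electronic energy above the separated molecules at ωB97M-V/def2-TZVP//B3LYP-D3(BJ)/def2-SVP in the gas phase. The blind forecast of 42.0 kcal/mol for the barrier in electronic energy above the separated molecules at ωB97M-V/def2-TZVP//B3LYP-D3(BJ)/def2-SVP in the gas phase lies 11.3 kcal/mol over the calculated value.

That figure is one of several for the same saddle point. The next kind of energy gives a 29.2 kcal/mol barrier in electronic energy with zero-point energy above the separated molecules at ωB97M-V/def2-TZVP//B3LYP-D3(BJ)/def2-SVP in the gas phase. The enthalpy of activation is the difference in enthalpy between the saddle point and the separated molecules. For this step the calculation reports a 28.5 kcal/mol barrier in enthalpy above the separated molecules at ωB97M-V/def2-TZVP//B3LYP-D3(BJ)/def2-SVP in the gas phase. Free energy comes next, with a 42.6 kcal/mol barrier in free energy (harmonic, 1 atm) above the separated molecules at ωB97M-V/def2-TZVP//B3LYP-D3(BJ)/def2-SVP in the gas phase. A separate treatment of the low modes yields a 43.1 kcal/mol barrier in free energy (low modes after Grimme, 1 atm) above the separated molecules at ωB97M-V/def2-TZVP//B3LYP-D3(BJ)/def2-SVP in the gas phase. The standard state completes the series, with a 40.7 kcal/mol barrier in free energy (harmonic, 1 M) above the separated molecules at ωB97M-V/def2-TZVP//B3LYP-D3(BJ)/def2-SVP in the gas phase and a 41.2 kcal/mol barrier in free energy (low modes after Grimme, 1 M) above the separated molecules at ωB97M-V/def2-TZVP//B3LYP-D3(BJ)/def2-SVP in the gas phase.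

The geometries can also stay fixed while the method varies. With the saddle point and the minima on both sides kept as optimised at B3LYP-D3(BJ)/def2-SVP, the barrier in electronic energy above the separated molecules in the gas phase comes to 19.3 kcal/mol at B3LYP-D3(BJ)/def2-SVP, 27.5 kcal/mol at M06-2X/6-31G(d), 30.9 kcal/mol at M06-2X/def2-TZVP, 23.3 kcal/mol at ωB97X-D/def2-SVP and 30.7 kcal/mol at ωB97M-V/def2-TZVP. Taking the methods in turn, set against B3LYP-D3(BJ)/def2-SVP, ωB97X-D/def2-SVP//B3LYP-D3(BJ)/def2-SVP raises the barrier, counted from the separated molecules, by 4.0 kcal/mol; both barriers are in electronic energy in the gas phase. Set against B3LYP-D3(BJ)/def2-SVP, M06-2X/6-31G(d)//B3LYP-D3(BJ)/def2-SVP raises the barrier, counted from the separated molecules, by 8.2 kcal/mol; both barriers are in electronic energy in the gas phase. Set against B3LYP-D3(BJ)/def2-SVP, M06-2X/def2-TZVP//B3LYP-D3(BJ)/def2-SVP raises the barrier, counted from the separated molecules, by 11.6 kcal/mol; both barriers are in electronic energy in the gas phase.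

Two continuum media close the comparison. Going from the gas phase to a conductor-like polarizable continuum model of acetonitrile at B3LYP-D3(BJ)/def2-SVP, in electronic energy, moves the barrier, counted from the separated molecules, by 0.8 kcal/mol: the two values count as about the same. Going from the gas phase to a conductor-like polarizable continuum model of toluene at B3LYP-D3(BJ)/def2-SVP, in electronic energy, moves the barrier, counted from the separated molecules, by 0.5 kcal/mol: the two values count as about the same.

The step ends at the aldehyde and the amine. The path closes with a reaction energy that comes to -2.3 kcal/mol in electronic energy between the minima at the two ends of the path at ωB97M-V/def2-TZVP//B3LYP-D3(BJ)/def2-SVP in the gas phase. Beside it stands a reaction energy that comes to -3.0 kcal/mol in electronic energy between the minima at the two ends of the path at B3LYP-D3(BJ)/def2-SVP in the gas phase. The separated molecules yield a reaction energy that comes to -0.6 kcal/mol in electronic energy between the separate, relaxed molecules of the two sides at ωB97M-V/def2-TZVP//B3LYP-D3(BJ)/def2-SVP in the gas phase. The blind forecast of 4.0 kcal/mol for the reaction energy in electronic energy between the separate, relaxed molecules of the two sides at ωB97M-V/def2-TZVP//B3LYP-D3(BJ)/def2-SVP in the gas phase lies 4.6 kcal/mol over the calculated value.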